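The drawing settles what sits at the reacting atoms: `CN(C)C(=O)[CH2:8][C:2](=O)[N:4]=[N+:6]=[N-:1]>>CN(C)C(=O)[CH2:8][N:4]=[C:2]=O.[N:6]#[N:1]`.

As drawn, from left to right, this step is a Curtius rearrangement.

What is the molecule on the left? It is an acyl azide. C2 is a carbonyl carbon bonded to C8 and to N4. C8 is a methylene carbon that also carries the carbonyl carbon of a dimethylamide group. N4 opens the azide chain N4, N6, N1, in which N6 bears a formal positive charge and N1 a formal negative charge.

What stands on the right? Two separate molecules. One is an isocyanate, whose nitrogen N4 is bonded to the methylene carbon C8 and to C2, and C2 is doubly bonded to its oxygen. The other is dinitrogen, made of N6 and N1. Neither product carries a formal charge.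

Which bonds are new and which are gone? C8-N4 forms. C8-C2 breaks: C8 passes from C2 to N4, taking the dimethylamide group with it. N4-N6 breaks, and N6 and N1 leave as dinitrogen. C2-N4 rises to a double bond. N6-N1, drawn double on the left, is triple on the right.

Each reaction energy is taken between the separate, relaxed molecules of the two sides; electronic energies in the gas phase are used throughout; one set of geometries, optimised at B3LYP-D3(BJ)/def2-SVP, serves both levels. This step's reaction energy is -47.8 kcal/mol at B3LYP/def2-SVP and -44.6 kcal/mol at B3LYP-D3(BJ)/def2-SVP; that is a shift of +3.2 kcal/mol. Over 224 counted steps of this class, the same change of level shifts the reaction energy by +3.2 kcal/mol in the median, by +2.4 kcal/mol to +3.8 kcal/mol in eight of ten; this step is among those counted and lies inside that span. On a further step of the class, the class's rule gives its reaction energy at B3LYP-D3(BJ)/def2-SVP as the one at B3LYP/def2-SVP plus 3.2 kcal/mol; the margin is 0.8 kcal/mol (how far the span above reaches from its median); such a margin covers the move from one level to the other and says nothing of the error left at the second. Worked on this step, -47.8 kcal/mol plus 3.2 kcal/mol makes -44.6 kcal/mol: the value at B3LYP-D3(BJ)/def2-SVP, to the tenth. B3LYP-D3(BJ)/def2-SVP puts this step's reaction energy too high: on the same geometries ωB97M-V/def2-TZVP gives -54.4 kcal/mol.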